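The reacting atoms of `COc1ccc(-c2cc[c:8]([N:5]=[N+:6]=[N-:9])[n:4]c2)cc1>>COc1ccc(-c2cc[c:8]3[n:5][n:6][n:9][n:4]3c2)cc1` lie on the pyridine ring of the left-hand molecule: C8 carries an azido group, and the ring nitrogen N4 stands next to C8. The step drawn here, read from left to right, is an azide-tetrazole ring closure. The azido group is a chain of three nitrogens, N5, N6 and N9, attached to C8 through N5. As drawn, N6 bears a formal positive charge and the terminal N9 a formal negative charge. N4 has two neighbours on this side, C8 and a ring carbon bearing hydrogen. A para-methoxyphenyl group sits on the pyridine carbon para to C8, and one further ring carbon separates that position from N4. The right-hand molecule is an uncharged fused bicycle and an isomer of the azide. Its five-membered tetrazole ring holds one carbon and four nitrogens, and it shares one edge with a six-membered ring. The five-membered ring runs from C8 through N5, N6, N9 and N4 and back to C8, and the shared edge joins N4 and C8. The new bond is N4-N9, which ties the end of the azido chain to the ring nitrogen. No bond is gone as drawn. C8-N5, single on the left, gains double-bond character in the drawing on the right. N4 now has three neighbours, and N9 has two. By reaction energy is meant the difference between the reactant and the product, each at its lowest located minimum; one set of geometries, optimised at B3LYP-D3(BJ)/def2-SVP, serves both levels; the energies are electronic, in the gas phase. The reaction energy of this step is 2.0 kcal/mol at B3LYP/def2-SVP, 1.2 kcal/mol at B3LYP-D3(BJ)/def2-SVP: the reaction energy shifts by -0.8 kcal/mol. Within the class, over 401 counted steps, the shift has its median at -0.8 kcal/mol; -1.2 kcal/mol to -0.3 kcal/mol holds eight of ten; this step, one of those counted, lies inside that span. For a further step in this class, the class's rule gives that step's reaction energy at B3LYP-D3(BJ)/def2-SVP as the one at B3LYP/def2-SVP less 0.8 kcal/mol, allowing 0.5 kcal/mol, as far as that span reaches from the median; the margin is on the shift between the two levels alone, not on how accurate either level is. Worked on this step, 2.0 kcal/mol less 0.8 kcal/mol makes 1.2 kcal/mol: the value at B3LYP-D3(BJ)/def2-SVP, to the tenth. With the geometries unchanged, a better level, ωB97M-V/def2-TZVP, gives this step a reaction energy of -4.7 kcal/mol. In electronic energy the step is therefore downhill, not uphill.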